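`CC(C)(C)/[N:9]=[CH:5]/[C:3](C)=[N+:4]=[N-:1]`

The N9-N1 bond has to be made in `CC(C)(C)/[N:9]=[CH:5]/[C:3](C)=[N+:4]=[N-:1]>>CC(C)(C)[n:9]1[cH:5][c:3](C)[n:4][n:1]1`: which other bonds change, what stands at the reacting atoms, and how large is the barrier of the step?

The step drawn here, read from left to right, is a ring closure of an alpha-diazoimine to a 1,2,3-triazole.

The N9-N1 bond is the one new bond of the drawing, and no bond is drawn as breaking. The reactant `C[C:3](/[CH:5]=[N:9]/C(C)(C)C)=[N+:4]=[N-:1]` is an open chain. Its N9 carries a tert-butyl group and is double-bonded to C5; C5 carries one hydrogen and is singly bonded to C3; C3 carries a methyl group and is double-bonded to N4; N4, with a formal positive charge, is double-bonded to N1, which ends the chain with a formal negative charge. The new bond joins the two ends of the five-atom chain from N9 to N1. The product `C[c:3]1[cH:5][n:9](C(C)(C)C)[n:1][n:4]1` has a five-membered ring with no formal charges, in which N9 bears the tert-butyl group, C5 its hydrogen and C3 its methyl group, and N1 has N4 and N9 as neighbours. In that ring, drawn with localised bonds, C5-C3 rises to a double bond, and N9-C5 and C3-N4 each drop to a single bond.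

Electronic energies in the gas phase, barriers from the reactant at its lowest located minimum; both levels on geometries from B3LYP-D3(BJ)/def2-SVP. -0.7 kcal/mol: by so much this step's barrier moves from B3LYP/def2-SVP, 9.0 kcal/mol, to B3LYP-D3(BJ)/def2-SVP, 8.3 kcal/mol. For that change the class's median is -0.6 kcal/mol over 80 steps computed alike; eight of ten lie between -1.1 kcal/mol and +0.1 kcal/mol; this step lies inside that span. The class moves by -0.6 kcal/mol in the median, by less than its allowance; on a single step the median may help or not; for a next step computed alike expect the barrier at B3LYP-D3(BJ)/def2-SVP within 0.7 kcal/mol of its barrier at B3LYP/def2-SVP plus the class's median: it held in eight of ten or more of these steps. Left as it stands, this step's 9.0 kcal/mol at B3LYP/def2-SVP lies 0.7 kcal/mol from its barrier at B3LYP-D3(BJ)/def2-SVP; once the median is added the distance is 0.1 kcal/mol (the sum: 8.4 kcal/mol): within the allowance. This step is itself among the 80 steps counted.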